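`CC(=O)[C:1]#[N+:9][O-:2].CO[CH:3]=[CH2:7]`

The ring in which the bonds of this step change holds five reacting atoms at the saddle point, C1, N9, O2, C7 and C3, drawn from the two molecules of `CC(=O)[C:1]#[N+:9][O-:2].CO[CH:3]=[CH2:7]>>CO[C@@H:3]1[C:1](C(C)=O)=[N:9][O:2][CH2:7]1`. The step drawn here, read from left to right, is a 1,3-dipolar cycloaddition of a nitrile oxide to an alkene. The nitrile oxide is `CC(=O)[C:1]#[N+:9][O-:2]`, and its reacting chain runs through C1, N9 and O2. C1 is joined to N9 by a triple bond and N9 to O2 by a single bond, with a formal positive charge on N9 and a formal negative charge on O2. The other substituent on C1 is an acetyl group, attached through its carbonyl carbon; its carbonyl oxygen and methyl group stand outside the list of changing bonds. The alkene is `[CH2:7]=[CH:3]OC`, a methyl vinyl ether whose double bond is C3-C7. C3 bears one hydrogen and a methoxy group, attached through its oxygen, and C7 is the methylene end, with two hydrogens. Two bonds form between the molecules: C1-C3 joins the nitrile carbon to the carbon bearing the methoxy group, and O2-C7 joins the oxide oxygen to the methylene end. In the same step, C1-N9 drops from a triple to a double bond and C3-C7 drops to a single bond. The product, `CO[C@H:3]1[CH2:7][O:2][N:9]=[C:1]1C(C)=O`, contains a new five-membered ring and carries no formal charges. C1 now bears the acetyl group and a double bond to N9, C3 is a stereocentre drawn in one configuration, and C7 is a ring methylene bonded to O2. B3LYP-D3(BJ)/def2-SVP, gas phase, for energies, geometries and harmonic frequencies alike; in this class two molecules meet at the saddle point, and both barriers count from the separated molecules. Vibrations keep half a quantum each even at absolute zero: the zero-point energy; its change on the way to the saddle point goes into the barrier. In electronic energy 11.5 kcal/mol, with zero-point energy 12.5 kcal/mol: this reaction's correction comes to +1.0 kcal/mol. In the 1,460 reactions counted for this class the median correction is +0.8 kcal/mol, four in five from +0.2 kcal/mol to +1.2 kcal/mol. What to try on a further reaction of the class: add 0.8 kcal/mol, allow a margin of 0.6 kcal/mol; at least four cases in five stayed inside that. For this reaction the sum is 12.3 kcal/mol, the computed barrier 12.5 kcal/mol: a gap of 0.2 kcal/mol, inside the margin.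

How often such an estimate holds was counted on some computed cases of the class; for further cases it may hold less often.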